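`C[C:2](F)=[C:5]=O.COC(=O)OC[CH:3]=[O:4]>>COC(=O)OC[C@H:3]1[C@@:2](C)(F)[C:5](=O)[O:4]1`

`C[C:2](Cl)=[C:5]=O.COC(=O)OC[CH:3]=[O:4]>>COC(=O)OC[C@@H:3]1[C@:2](C)(Cl)[C:5](=O)[O:4]1`

Taken from left to right as drawn, the one reaction is a [2+2] cycloaddition of a ketene with a carbonyl compound to a beta-lactone and so is the other.

One atom is changed: the fluoro member has fluorine on C2, and the chloro member has chlorine there. On the left of each reaction stand two molecules. One is a ketene: C2 carries a methyl group and the halogen and is double-bonded to C5, and C5 carries a double-bonded oxygen of its own. The other molecule is the same aldehyde in both members, with C3 double-bonded to O4 and bearing a methyl carbonate through a methylene group. On the right of each reaction stands a single molecule, a beta-lactone, whose ring has four atoms. C2, C3, O4 and C5 are the atoms of that ring. For both members the right-hand side has two new bonds, C2-C3 and C5-O4. C2-C5 drops to a single bond. C3-O4 drops to a single bond. The halogen sits on C2, itself an atom whose bonds change, on both sides: on the left on a carbon of the ketene double bond, on the right on a ring carbon that carries the methyl group and is joined to C3 and C5.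

Lower means further towards the negative; at 1.0 kcal/mol or less apart, two reaction energies are too close to call; in the solvent model no structure is relaxed again: reactants and products stand as optimised in the gas phase; the reaction energies compared are electronic ones, from the single level B3LYP-D3(BJ)/def2-SVP; right-hand side less left-hand side, taken between the separate, relaxed molecules of the two sides: that is either member's reaction energy.

In the gas phase, -46.7 kcal/mol is computed as the reaction energy of the fluoro member, -39.8 kcal/mol as that of the chloro member; the fluoro member's reaction energy is the lower of the two, by 6.9 kcal/mol.

In a conductor-like polarizable continuum model of toluene the reaction energy of the fluoro member is -45.9 kcal/mol and that of the chloro member -39.4 kcal/mol: the fluoro member is lower in reaction energy by 6.5 kcal/mol.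

The difference, the chloro member's reaction energy less the fluoro member's, is what a formal exchange would cost or give: the chloro member's reaction forwards together with the fluoro member's backwards.

The fluoro member's reaction energy shifts by +0.8 kcal/mol between the gas phase and the conductor-like model of toluene; the chloro member's shifts by +0.4 kcal/mol; the difference reads +6.9 kcal/mol in the gas phase and +6.5 kcal/mol in the conductor-like model of toluene and so changes by 0.4 kcal/mol.

From 357 reactions of this class 461 pairs were formed and counted: a reaction energy shifts by 0.2 kcal/mol in the median, a difference by 0.2 kcal/mol (sizes only); eight in ten differences change by 0.4 kcal/mol at most; a lower member can be named in the gas phase in 393 pairs: in the conductor-like model of toluene the same member is lower in 387, the other in none, and the call is too close in 6; that count includes this pair.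

For a pair of the class that was not counted, the difference in the conductor-like model of toluene can be put equal to the one in the gas phase, a rule that is off by 0.4 kcal/mol or less eight times out of ten; the ranking is kept in 387 of 393 ranked pairs; here the difference is no steadier than a single reaction energy, whose median shift is 0.2 kcal/mol against 0.2 kcal/mol; the counts compare one setting with the other and give no verdict on the continuum model.

Carried over unchanged, this pair's difference would be off by 0.4 kcal/mol, within the 0.4 kcal/mol allowed; the ranking is the same both times: the fluoro member lies lower in the gas phase and in the conductor-like model of toluene.

How often such an estimate holds was counted on some computed cases of the class; for further cases it may hold less often.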